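Read as drawn, `C=[C:2](N)[O:4][N:5]=[CH2:3]>>C=[C:2](N)[N+:5]([O-:4])=[CH2:3]` has an amino group and a methylene end on C2, and that same carbon carries O4. A carbon-nitrogen bond forms and a carbon-oxygen bond breaks: this step and the other members of its class, steps that start from one molecule, taken from two public data sets and computed anew, share this pattern of bonds. Of a structure only the changing bonds, and which of them have an atom in common, decide on membership; 10 non-hydrogen atoms is the largest member's size. The reactant `[CH2:3]=[N:5][O:4][C:2](=C)N` is an oxime ether of formaldehyde, open-chain and free of formal charges. O4 links C2 to N5, and N5 is joined by a double bond to C3, a methylene carbon. N5 and O4 carry no hydrogen and no further group, and C3 bears two hydrogens. C2 is an alkene carbon that holds both a nitrogen and an oxygen. The step passes this alkene carbon from O4 to its neighbour N5: the C2-O4 bond breaks and the C2-N5 bond forms. The product `C=[C:2](N)[N+:5](=[CH2:3])[O-:4]` is a nitrone. N5 now bears C2, O4 and C3 and a formal positive charge, and O4, left with N5 as its only neighbour, bears a formal negative charge. Both barriers count from the minimum at the reactant end of the path, at B3LYP-D3(BJ)/def2-SVP in the gas phase, with geometries and harmonic frequencies of that level; in this class one molecule passes through the saddle point. At absolute zero the vibrations still hold energy, the zero-point energy; its change up to the saddle point corrects the electronic barrier. This step's barrier: 61.6 kcal/mol in electronic energy, 59.4 kcal/mol with zero-point energy; the correction is -2.2 kcal/mol. 111 steps counted for the class: a median correction of -1.9 kcal/mol, four in five between -2.2 kcal/mol and -1.4 kcal/mol; this step's correction lies at the lower end of that range. To estimate a further step of this class, take 1.9 kcal/mol off its electronic barrier and expect to be within 0.5 kcal/mol, as for at least four in five counted steps. What the median correction gives here, 59.7 kcal/mol, misses the computed 59.4 kcal/mol by 0.3 kcal/mol: inside the margin.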